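`COc1ccccc1[N+:5](=[CH2:10])[CH-:4]/[CH:7]=[CH:8]\[CH3:9]`

How far has H9 travelled from C9 towards C10 by the time the path reaches its saddle point? The step as drawn:

`COc1ccccc1[N+:5](=[CH2:10])[CH-:4]/[CH:7]=[CH:8]\[CH3:9]>>COc1ccccc1[N:5]([CH3:10])/[CH:4]=[CH:7]\[CH:8]=[CH2:9]`

As drawn, from left to right, this step is a [1,6] shift of hydrogen from a methyl group, cis to the dipole on the far carbon of the vinyl group, to the methylene end of a vinyl azomethine ylide, giving an N-methyl-1-aminodiene.

Reading the left side: N5 carries the positive charge and a double bond to C10, and the neighbouring C4 carries the negative charge. C4 is joined to C7, C7 is double-bonded to C8, and C8 holds the methyl carbon C9. N5 also bears a benzene ring with a methoxy group on the ring carbon next to the one attached to N5. The ring and its methoxy group keep their bonds as drawn.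

H9-C9 breaks and H9-C10 forms. In the same step, C9-C8 rises to a double bond, C8-C7 drops to a single bond, C7-C4 rises to a double bond and N5-C10 drops to a single bond. Open for me: how long are the two bonds to H9 at the saddle point, has one come further than the other, and what has the chain done meanwhile? Then, how high is the climb, and where does the step end?

The optimised saddle point has H9-C10 at 1.57 Å and H9-C9 at 1.25 Å at the transition state. For scale, the ends of the path have an H9-C9 distance of 1.12 Å at the reactant end of the path and an H9-C10 distance of 1.10 Å at the product end of the path.

By bond order is meant the Wiberg bond order in the IAO basis, by charge the IAO charge, at B3LYP-D3(BJ)/def2-SVP. The transition state holds a bond order of 0.62 for H9-C9 at the transition state and a bond order of 0.31 for H9-C10. H9-C10 stands at 28% of its change in bond order, and H9-C9 stands at 30% of its change in bond order. H9-C9 and H9-C10 are about equally far along at the transition state, with a synchronicity of 0.98 at the transition state.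

The chain and N5 come next. The calculation finds a bond order of 1.26 for C9-C8 at the transition state, a bond order of 1.39 for C7-C4 and a bond order of 1.50 for C8-C7. At N5, the same structure has a bond order of 1.23 for N5-C10.

How much charge does H9 carry on the move? H9 has 0.13 e on H9 at the reactant end of the path and 0.13 e on H9 at the transition state.

Where between reactant and product does the saddle point lie? This is an early transition state, and along the path the bonds change in one stage.

Now the climb. Unless something else is named, an energy here is a free energy (low modes after Grimme, 1 atm) at ωB97M-V/def2-TZVP on geometries from B3LYP-D3(BJ)/def2-SVP in the gas phase and a barrier is counted from the reactant at its lowest located minimum. For this step the calculation gives a barrier that comes to 7.6 kcal/mol in free energy (low modes after Grimme, 1 atm) above the reactant at its lowest located minimum at ωB97M-V/def2-TZVP//B3LYP-D3(BJ)/def2-SVP in the gas phase. Past the saddle point, the step ends with a reaction energy of -26.9 kcal/mol in free energy (low modes after Grimme, 1 atm) between the reactant and the product, each at its lowest located minimum at ωB97M-V/def2-TZVP//B3LYP-D3(BJ)/def2-SVP in the gas phase.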